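`Br[C:3]([CH:4]=[CH2:6])=[CH2:8].C1CC1[CH:7]=[O:1]>>Br[C:3]1=[CH:4][CH2:6][C@H:7](C2CC2)[O:1][CH2:8]1`

`Br[C:3]([CH:4]=[CH2:6])=[CH2:8].FC(F)(F)[CH:7]=[O:1]>>FC(F)(F)[C@H:7]1[CH2:6][CH:4]=[C:3](Br)[CH2:8][O:1]1`

Read from left to right, both reactions drawn here are of one class: each is a hetero-Diels-Alder reaction of a diene with a heterodienophile.

One thing differs between the two drawings: the group on C7, a cyclopropyl ring in the cyclopropyl member and a trifluoromethyl group in the trifluoromethyl member. The diene partner is the same molecule in both, a chain of four carbons running C8, C3, C4, C6, with double bonds at C3-C8 and C4-C6 and a bromine on the inner carbon C3. The other partner is an aldehyde, with C7 double-bonded to O1 and carrying one hydrogen plus the varied group: cyclopropanecarbaldehyde for the cyclopropyl member, trifluoroacetaldehyde for the trifluoromethyl member.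

Two new bonds appear in each reaction: C6-C7 forms and C8-O1 forms. Nothing is drawn as breaking outright. C3-C8, C4-C6 and C7-O1 each drop to a single bond, and C4-C3 rises to a double bond. The varied group sits directly on C7, an atom that gains a bond, and its own bonds stay as drawn. Each product is a six-membered ring of C3, C4, C6, C7, O1 and C8, with one ring oxygen, a ring double bond between C3 and C4, bromine still on C3, and the varied group on C7, right next to O1.

Gaps of 1.0 kcal/mol or less are left uncalled; the two barriers have one kind of zero: the separated molecules; the numbers compared are electronic energies in the gas phase; both levels are asked on one set of geometries, optimised at B3LYP-D3(BJ)/def2-SVP.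

At B3LYP/def2-SVP the calculation gives 32.0 kcal/mol for the cyclopropyl member and 19.8 kcal/mol for the trifluoromethyl member: the two lie 12.2 kcal/mol apart, and the trifluoromethyl member has the lower barrier.

The cyclopropyl member comes to a barrier of 24.4 kcal/mol at B3LYP-D3(BJ)/def2-SVP, the trifluoromethyl member to one of 12.7 kcal/mol: the trifluoromethyl member has the lower one, by 11.7 kcal/mol.

With the change of level the cyclopropyl member's barrier moves by -7.6 kcal/mol and the trifluoromethyl member's by -7.1 kcal/mol; taken as the trifluoromethyl member's barrier less the cyclopropyl member's, the gap is -12.2 kcal/mol at B3LYP/def2-SVP and -11.7 kcal/mol at B3LYP-D3(BJ)/def2-SVP, a move of 0.5 kcal/mol.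

Among 509 counted pairs that 516 reactions of the class form, a barrier's move has a median size of 7.2 kcal/mol, a gap's move one of 0.3 kcal/mol, and eight of ten gaps move by no more than 0.8 kcal/mol; counted over the 349 pairs whose gap is called at B3LYP/def2-SVP: the same order at B3LYP-D3(BJ)/def2-SVP in 322, the other order in 2, too close to call in 25; this pair is one of those counted.

As for a further pair of this class, take the gap at B3LYP/def2-SVP as the estimate of the gap at B3LYP-D3(BJ)/def2-SVP, usually to within 0.8 kcal/mol; against a gap's 0.3 kcal/mol, a barrier's own median move is 7.2 kcal/mol: twice as much or more; what is counted is how the change of level carries through a pair, not the error of either level.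

Here the gap moves by 0.5 kcal/mol and so lies within the 0.8 kcal/mol that eight of ten keep; the pair's order holds: the trifluoromethyl member has the lower barrier at B3LYP/def2-SVP and at B3LYP-D3(BJ)/def2-SVP.

How often such an estimate holds was counted on some computed cases of the class; for further cases it may hold less often.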